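The reactant `[N:9]#[C:2][CH2:6][CH:5]1C[CH2:7]1` is a cyclopropane whose ring carbon C5 carries a methylene group, C6, and C6 in turn carries the cyano group made of C2 and N9. Next to C5 in the ring sits C7, which holds the hydrogen H7. With labels the step is written `C1[CH2:7][CH:5]1[CH2:6][C:2]#[N:9]>>C1[CH:7]=[CH:5]1.[NH:9]=[C:2]=[CH2:6]`.

Which bonds must change? H7 leaves its ring carbon, so C7-H7 breaks, and N9-H7 forms at the nitrogen end of the cyano group. The exocyclic link C6-C5 breaks, which separates the molecule into `[CH:5]1=[CH:7]C1` and `[CH2:6]=[C:2]=[NH:9]`. In the drawn products C5-C7 rises to a double bond inside the three-membered ring, C2-C6 rises to a double bond, and the triple bond N9-C2 drops to a double bond. The reacting atoms H7, C7, C5, C6, C2 and N9 close a ring of six atoms at the transition state.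

What would one expect from these structures alone? The forecaster reasoned that any route through an intermediate would need separated radicals or separated charges, and it thought both should cost more than the cyclic arrangement. It therefore expected a single stage through one saddle point.

On the height, the forecaster argued that both fragments should be costly to make, and it judged the nitrile nitrogen to be a poor taker of hydrogen. It expected the climb to exceed that of ordinary fragmentations of this kind.

The forecaster inferred that products so costly should pull the saddle point toward their side, so it expected a late transition state. The forecaster also expected the hydrogen to begin leaving C7 before its new link to N9 developed.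

Two conventions are needed to follow the path: unless something else is named, an energy here is an electronic energy at B3LYP-D3(BJ)/def2-SVP in the gas phase, and a barrier is counted from the minimum at the reactant end of the path; and by bond order is meant the Wiberg bond order in the IAO basis, by charge the IAO charge.

Where do the atoms stand near the reactant end? The hydrogen, its distance to nitrogen and the exocyclic link are the things to look at, and the calculation gives that at 1% of the stretch of the path in which the bonds change the electronic energy at B3LYP-D3(BJ)/def2-SVP in the gas phase is 19.8 kcal/mol above the minimum at the reactant end of the path, with N9-H7 at 1.99 Å (bond order 0.03), C7-H7 at 1.09 Å (0.91), C6-C5 at 1.74 Å (0.91).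

Does the path pause anywhere on the way? On the number of stages, the blind forecast that the path would run in one stage holds: the path has a single stage.

How high is the top? The calculation gives an 82.2 kcal/mol barrier in electronic energy above the minimum at the reactant end of the path at B3LYP-D3(BJ)/def2-SVP in the gas phase. Beside it stands an 89.1 kcal/mol barrier in electronic energy above the minimum at the reactant end of the path at ωB97M-V/def2-TZVP//B3LYP-D3(BJ)/def2-SVP in the gas phase. Against the estimate, the blind forecast of 66.0 kcal/mol for the barrier in electronic energy above the minimum at the reactant end of the path at B3LYP-D3(BJ)/def2-SVP in the gas phase came out 16.2 kcal/mol too low.

Where on the stretch does that top lie? According to the calculation, the transition state lies at 71% of the stretch of the path in which the bonds change. On its position, the blind forecast that the transition state would be late holds: judged by how far the bond changes have come, the transition state is late.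

Do the bonds change one by one? For the hydrogen's old bond, C7-H7 is half changed at 62% of the stretch of the path in which the bonds change, and for its new one, N9-H7 is half changed at 63% of that stretch. For the carbon skeleton, C6-C5 is half changed at 59% of that stretch. At the saddle point itself, C7-H7 and C6-C5 are about equally far along at the transition state. On the sequence, the blind forecast that C7-H7 would change before N9-H7 along the path stays open: the calculation does not settle it.

What remains to look at beyond the top is where H7 has settled and how wide the gap between the two fragments is: at 97% of the stretch of the path in which the bonds change the electronic energy at B3LYP-D3(BJ)/def2-SVP in the gas phase is 77.4 kcal/mol above the minimum at the reactant end of the path, with N9-H7 at 1.05 Å (bond order 0.81), C7-H7 at 2.00 Å (0.06), C6-C5 at 2.68 Å (0.07).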